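`C[CH:1]=[O:6].N/[CH:5]=[CH:4]\N`

Four atoms make up the ring in which everything happens at the saddle point: C1 and O6 of the aldehyde `CC=O`, and C4 and C5 of the diaminoalkene `N/C=C\N`. Written with its labels, the step is `C[CH:1]=[O:6].N/[CH:5]=[CH:4]\N>>C[C@@H:1]1[O:6][C@H:5](N)[C@@H:4]1N`. The drawn structures tell the bookkeeping. C1-C4 forms and O6-C5 forms, and these two new bonds tie the two molecules into the four-membered cyclic ether `C[C@@H:1]1[O:6][C@H:5](N)[C@@H:4]1N`. C1-O6 drops to a single bond, and C4-C5 drops to a single bond. In the product C1 carries the methyl group, while C4 and C5 each keep an amino group.

For somebody who wants to make this ring, the plain question is how high the climb to that saddle point is. A second question comes right along with it: how does the answer move when the same structures are handed to another level of theory? To keep the bookkeeping straight, the level is B3LYP-D3(BJ)/def2-SVP in the gas phase and the energies are given in electronic energy, unless something else is named; a barrier is counted from the separated molecules.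

Starting with the level that produced the geometries, the calculation gives a barrier in electronic energy above the separated molecules at B3LYP-D3(BJ)/def2-SVP in the gas phase that comes to 26.7 kcal/mol.

What does the dispersion term contribute to this number? With that term left out, the calculation gives a barrier in electronic energy above the separated molecules at B3LYP/def2-SVP//B3LYP-D3(BJ)/def2-SVP in the gas phase that comes to 32.2 kcal/mol. As the calculation has it, at B3LYP-D3(BJ)/def2-SVP, in electronic energy, the D3(BJ) dispersion term lowers the barrier, counted from the separated molecules, by 5.5 kcal/mol.

Next come the two levels with the other basis set, each applied to the structures already in hand. For the former of them the calculation gives a barrier in electronic energy above the separated molecules at M06-2X/def2-TZVP//B3LYP-D3(BJ)/def2-SVP in the gas phase that comes to 28.6 kcal/mol. According to the calculation, set against B3LYP-D3(BJ)/def2-SVP, M06-2X/def2-TZVP//B3LYP-D3(BJ)/def2-SVP raises the barrier, counted from the separated molecules, by 1.9 kcal/mol, both in electronic energy in the gas phase.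

What does the remaining level make of the same climb? Here the calculation gives a barrier in electronic energy above the separated molecules at ωB97M-V/def2-TZVP//B3LYP-D3(BJ)/def2-SVP in the gas phase that comes to 27.6 kcal/mol. By the calculation, set against B3LYP-D3(BJ)/def2-SVP, ωB97M-V/def2-TZVP//B3LYP-D3(BJ)/def2-SVP moves the barrier, counted from the separated molecules, by 0.9 kcal/mol, which counts as about the same, both in electronic energy in the gas phase.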